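Notes to self, for the next time I open this step: `O=C1CC[N+:2](=[CH2:4])[N-:9]1.C1COC(C[C:1]#[CH:5])O1>>O=C1CC[N:2]2[CH2:4][C:1](CC3OCCO3)=[CH:5][N:9]12`. On the left, the partner with the charges is a ring of five atoms: N2 and N9 are bonded to each other, N9 also carries the carbonyl carbon, and two methylene carbons lead from that carbonyl back to N2. N2 bears the formal plus charge and a double bond to C4, a methylene end with no other heavy neighbour. N9 bears the formal minus charge. In the other partner, C5 is the terminal carbon and carries one hydrogen. C1 carries a methylene group, and that group leads to the ring carbon bonded to both oxygens of a dioxolane ring.

As drawn, from left to right, this step is a 1,3-dipolar cycloaddition of an azomethine imine to an alkyne.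

Two bonds form, C4-C1 and N9-C5. C4-N2 drops to a single bond, and C1-C5 is drawn triple on the left and double on the right. The new ring runs through N2, C4, C1, C5 and N9, and the dioxolane group stays on C1 by way of its methylene link.

The saddle point and the minima on both sides were optimised at B3LYP-D3(BJ)/def2-SVP, and every other level here is a single point on those geometries. How high is the barrier at each level? How far does each single point stand from the value at the geometry's own level? And what does the reaction energy come to at each?

For the numbers, here the level is B3LYP-D3(BJ)/def2-SVP in the gas phase, energies are told in electronic energy and a barrier is measured from the separated molecules, save where something else is named. The calculation gives the step a barrier of 4.0 kcal/mol at B3LYP-D3(BJ)/def2-SVP in the gas phase, in electronic energy, above the separated molecules. The single points start with a barrier of 11.7 kcal/mol at B3LYP/6-31G(d)//B3LYP-D3(BJ)/def2-SVP in the gas phase, in electronic energy, above the separated molecules. Next in line stands a barrier of 3.8 kcal/mol at B3LYP-D3(BJ)/6-31G(d)//B3LYP-D3(BJ)/def2-SVP in the gas phase, in electronic energy, above the separated molecules. The third single point brings a barrier of 5.8 kcal/mol at M06-2X/6-31G(d)//B3LYP-D3(BJ)/def2-SVP in the gas phase, in electronic energy, above the separated molecules. The series closes with a barrier of 6.2 kcal/mol at ωB97X-D/def2-SVP//B3LYP-D3(BJ)/def2-SVP in the gas phase, in electronic energy, above the separated molecules.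

Now the reaction energies, in the same order of levels. For the step as drawn, the geometry's own level comes to a reaction energy of -63.2 kcal/mol at B3LYP-D3(BJ)/def2-SVP in the gas phase, in electronic energy, between the separate, relaxed molecules of the two sides. The single points start with a reaction energy of -54.0 kcal/mol at B3LYP/6-31G(d)//B3LYP-D3(BJ)/def2-SVP in the gas phase, in electronic energy, between the separate, relaxed molecules of the two sides. Next in line stands a reaction energy of -62.1 kcal/mol at B3LYP-D3(BJ)/6-31G(d)//B3LYP-D3(BJ)/def2-SVP in the gas phase, in electronic energy, between the separate, relaxed molecules of the two sides. The third single point brings a reaction energy of -64.4 kcal/mol at M06-2X/6-31G(d)//B3LYP-D3(BJ)/def2-SVP in the gas phase, in electronic energy, between the separate, relaxed molecules of the two sides. The series closes with a reaction energy of -70.2 kcal/mol at ωB97X-D/def2-SVP//B3LYP-D3(BJ)/def2-SVP in the gas phase, in electronic energy, between the separate, relaxed molecules of the two sides.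

That leaves the second question, the distance of each single point from the barrier at the geometry's own level, taken in the same order.

Set against B3LYP-D3(BJ)/def2-SVP, B3LYP/6-31G(d)//B3LYP-D3(BJ)/def2-SVP raises the barrier, counted from the separated molecules, by 7.7 kcal/mol; both barriers are in electronic energy in the gas phase.

On to the next one: set against B3LYP-D3(BJ)/def2-SVP, B3LYP-D3(BJ)/6-31G(d)//B3LYP-D3(BJ)/def2-SVP moves the barrier, counted from the separated molecules, by 0.2 kcal/mol: the two values count as about the same; both barriers are in electronic energy in the gas phase.

For the third single point, set against B3LYP-D3(BJ)/def2-SVP, M06-2X/6-31G(d)//B3LYP-D3(BJ)/def2-SVP raises the barrier, counted from the separated molecules, by 1.8 kcal/mol; both barriers are in electronic energy in the gas phase.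

And for the one that closes the series, set against B3LYP-D3(BJ)/def2-SVP, ωB97X-D/def2-SVP//B3LYP-D3(BJ)/def2-SVP raises the barrier, counted from the separated molecules, by 2.2 kcal/mol; both barriers are in electronic energy in the gas phase. Outside that comparison, ωB97M-V/def2-TZVP, which benchmarks usually find more accurate, gives this step a barrier of 8.9 kcal/mol and a reaction energy of -59.9 kcal/mol on the same geometries.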